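The question: for the step `O=S(=O)(c1ccccc1)[CH:2]=[N+:8]=[N-:7].CS[CH:6]=[CH2:1]>>CS[C@H:6]1[N:7]=[N:8][C@@H:2](S(=O)(=O)c2ccccc2)[CH2:1]1`, how high is the barrier, how long are the two forming bonds at the transition state, and how far along the path does that point lie?

The forecaster could see the structures and the bonds that change; it could see no number of the calculation. As drawn, from left to right, this step is a 1,3-dipolar cycloaddition of a diazo compound to an alkene. Partner A is `[N-:7]=[N+:8]=[CH:2]S(=O)(=O)c1ccccc1`, which bears C2, N7 and N8, and partner B is `[CH2:1]=[CH:6]SC`, which bears C1 and C6.

The drawings give the following. In partner A, C2 is bonded to one hydrogen, to the sulfur of the phenylsulfonyl group and to N8, and N8 stands between C2 and N7. In partner B, C6 carries the methylthio group and C1 is the methylene end. Two bonds form, C2-C1 and N7-C6, and they close a product ring of five atoms: C6, N7, N8, C2 and C1. C2-N8 drops to a single bond, and so does C1-C6.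

The forecaster reasoned, mistakenly, that the sulfonyl group would make C2 the electrophilic end of the dipole and leave N7 the nucleophilic end; in a diazo compound the nucleophilic end is the carbon. It thought that the sulfur on C6 would push electron density toward C1 and make C6 the electrophilic alkene carbon. From its mistaken picture of the dipole, the forecaster concluded that each new bond would join a nucleophilic atom to an electrophilic one. It expected the sulfonyl group and the sulfur donor to lower the barrier of the addition. From the same picture, the forecaster reasoned that C2-C1 would join the most electrophilic atom of the dipole to the most nucleophilic atom of the alkene, though the dipole's more electrophilic end is probably the terminal nitrogen. It expected that bond to be considerably more advanced than N7-C6 at the transition state. The forecaster inferred that both bonds would still be far from their final lengths and that the exothermic step would have an early transition state.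

Now the calculation. The path has a single stage, with a single imaginary frequency of 426i cm-1 at its saddle point. Of the stretching of the two forming bonds in the imaginary mode, C2-C1 makes up 61%.

For the energetics, unless something else is named, an energy here is an electronic energy at B3LYP-D3(BJ)/def2-TZVP on geometries from B3LYP-D3(BJ)/def2-SVP in the gas phase, and a barrier is counted from the complex of the two partners. Across the step the calculation has a reaction energy in electronic energy between the minima at the two ends of the path at B3LYP-D3(BJ)/def2-TZVP//B3LYP-D3(BJ)/def2-SVP in the gas phase that comes to -23.9 kcal/mol.

How high is the barrier? On the geometries optimised at B3LYP-D3(BJ)/def2-SVP, the saddle point's and those of the minima on both sides, the barrier in electronic energy above the complex of the two partners in the gas phase comes to 18.0 kcal/mol at B3LYP-D3(BJ)/def2-SVP, 21.0 kcal/mol at M06-2X/6-311+G(d,p), 19.9 kcal/mol at M06-2X/6-31G(d), 19.9 kcal/mol at PBE0-D3(BJ)/def2-TZVP and 20.6 kcal/mol at B3LYP-D3(BJ)/def2-TZVP. The blind forecast of 13.0 kcal/mol for the barrier in electronic energy above the complex of the two partners at B3LYP-D3(BJ)/def2-TZVP//B3LYP-D3(BJ)/def2-SVP in the gas phase lies 7.6 kcal/mol under the calculated value.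

What does each partner pay at the saddle point? The electronic distortion energy of partner A at B3LYP-D3(BJ)/def2-SVP in the gas phase, 21.7 kcal/mol, is larger than that of partner B, 5.5 kcal/mol. Between the two the calculation has an electronic interaction energy of -18.5 kcal/mol between the two distorted partners at the transition state at B3LYP-D3(BJ)/def2-SVP in the gas phase.

On to the geometry. The optimised structures have C2-C1 at 2.19 Å at the transition state and C2-C1 at 1.53 Å at the product end of the path. The blind forecast of 2.20 Å for C2-C1 at the transition state is 0.01 Å longer than the calculated value and counts as a hit. On the other forming bond they have N7-C6 at 2.40 Å and N7-C6 at 1.49 Å at the product end of the path. The blind forecast of 2.75 Å for N7-C6 at the transition state is 0.35 Å longer than the calculated value.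

How far along does the saddle point lie? By bond order is meant the Wiberg bond order in the IAO basis, by charge the IAO charge, at B3LYP-D3(BJ)/def2-SVP. Inside the partners the calculation has C2-N8 with a bond order of 1.27 at the transition state, C1-C6 with a bond order of 1.57 and N7-N8 with a bond order of 2.25. C2-C1 stands at 36% of its change in bond order, and N7-C6 stands at 27% of its change in bond order. On average the two forming bonds stand at 32% of their change in bond order. The blind forecast that the transition state would be early holds: this is an early transition state. On the same geometries the more reliable ωB97M-V/def2-TZVP gives this step a barrier of 22.7 kcal/mol and a reaction energy of -33.8 kcal/mol.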